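Let us start with what stands on the board. The reactant is `C=CCOC(C)N`, and with labels it is `C[CH:6]([O:7]C[CH:2]=[CH2:3])[NH2:4]`. C6 carries four different things: a methyl group, a hydrogen, the amino nitrogen N4 and the ether oxygen O7. N4 bears H4. From O7 a methylene group runs on to C2, and C2 is doubly bonded to the terminal carbon C3. No further group sits on the alkene carbons.

The products are the imine `[H]/[N:4]=[CH:6]\C` and the three-membered cyclic ether `[CH3:3][CH:2]1C[O:7]1`. Reading one side against the other, we see which bonds must change. O7-C6 breaks. H4-N4 breaks. C2-O7 forms, and it closes the small ring through the methylene group. C3-H4 forms and turns the terminal carbon into a methyl group. C6-N4 rises to a double bond, and C2-C3 drops to a single bond. The reacting atoms H4, N4, C6, O7, C2 and C3 make up a ring of six atoms at the transition state.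

What would one expect from the drawing alone? The forecaster reasoned that the lone pair on nitrogen could push the oxygen out from C6, so that this cleavage should loosen ahead of everything else. The forecaster judged the other events to be less willing: the plain alkene should take up an oxygen poorly, the closure would make a three-membered ring, and the hydrogen would have to travel to a carbon with no helping group. From this the forecaster concluded that the transition state would come late. It reasoned that oxygen departure would be followed by hydrogen transfer and ring closure, so that the single passage should show two stages. For the same reasons the barrier was expected to be very high for a thermal process.

Now we walk the path. Two conventions before any number. For the energies, the level is B3LYP-D3(BJ)/def2-SVP in the gas phase and the energies are given in electronic energy, unless something else is named; a barrier is counted from the minimum at the reactant end of the path. For the bonds, by bond order is meant the Wiberg bond order in the IAO basis, by charge the IAO charge.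

We stop on the way up and look at the ether oxygen and at the hydrogen on nitrogen: at 25% of the stretch of the path in which the bonds change the electronic energy at B3LYP-D3(BJ)/def2-SVP in the gas phase is 36.9 kcal/mol above the minimum at the reactant end of the path, with C3-H4 at 2.13 Å (bond order 0.03), C2-O7 at 2.29 Å (0.07), H4-N4 at 1.01 Å (0.87), O7-C6 at 1.99 Å (0.54).

Next we ask where the top lies and how high it is. The calculation gives a barrier of 63.7 kcal/mol in electronic energy above the minimum at the reactant end of the path at B3LYP-D3(BJ)/def2-SVP in the gas phase. On the same geometries it gives a barrier of 71.1 kcal/mol in electronic energy above the minimum at the reactant end of the path at ωB97M-V/def2-TZVP//B3LYP-D3(BJ)/def2-SVP in the gas phase. On the height: the blind forecast of 52.0 kcal/mol for the barrier in electronic energy above the minimum at the reactant end of the path at B3LYP-D3(BJ)/def2-SVP in the gas phase came out 11.7 kcal/mol too low. As for the place of the summit, the transition state comes at 64% of the stretch of the path in which the bonds change. On its character: the blind forecast that the transition state would be late does not hold: judged by how far the bond changes have come, the transition state is central.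

Which bond moves when? We take the two bonds at oxygen: the forecast that O7-C6 would change before C2-O7 along the path holds: along the path O7-C6 changes before C2-O7. The midpoints locate this, for the breaking bond O7-C6 reaches half of its change at 34% of the stretch of the path in which the bonds change, and for the closing bond C2-O7 reaches half of its change at 66% of that stretch. Then the hydrogen and its two partners: along the path H4-N4 and C3-H4 change together. On the number of stages: the blind forecast that the path would run in two stages does not hold: along the path the bonds change in one stage.

What remains is the product end, where we look at the new ring, the new methyl group and the gap between the two fragments: at 99% of the stretch of the path in which the bonds change the electronic energy at B3LYP-D3(BJ)/def2-SVP in the gas phase is 34.0 kcal/mol above the minimum at the reactant end of the path, with C3-H4 at 1.10 Å (bond order 0.87), C2-O7 at 1.52 Å (0.88), H4-N4 at 1.85 Å (0.07), O7-C6 at 2.50 Å (0.02).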